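`O=[N+]([O-])c1ccc([C:6]2=[CH:5][C:8](=O)[CH2:4]2)cc1`

A: The bond to be broken is C8-C4, in the step `O=[N+]([O-])c1ccc([C:6]2=[CH:5][C:8](=O)[CH2:4]2)cc1>>O=[N+]([O-])c1ccc([C:6]([CH:5]=[C:8]=O)=[CH2:4])cc1`.

B: And what has to be made?

A: Nothing joins two atoms that were apart. C8-C5 rises to a double bond, C6-C4 rises to a double bond, and C5-C6 drops to a single bond. The ring of the reactant has four atoms, C6, C5, C8 and C4, with the nitrophenyl group on C6 and the carbonyl oxygen on C8.

B: What does the product look like from those atoms?

A: C8 carries the oxygen and is doubly bonded to C5. C6 is doubly bonded to C4, a methylene end, and the nitrophenyl group stays on C6.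

B: What is the class of the step?

A: As drawn, from left to right, this step is an electrocyclic ring opening of a cyclobutenone to a vinylketene.

B: Where do the geometries come from?

A: The saddle point and the minima on both sides were optimised at B3LYP-D3(BJ)/def2-SVP, in the gas phase. Every other level is a single point on those geometries.

B: Two things are open, then. How high is the barrier at the geometry's own level? And how far do the numbers differ from level to level?

A: The setting, unless another is named: electronic energy, B3LYP-D3(BJ)/def2-SVP, the gas phase; a barrier is measured from the reactant at its lowest located minimum. For the opening of the ring the calculation finds a 25.2 kcal/mol barrier above the reactant at its lowest located minimum, in electronic energy at B3LYP-D3(BJ)/def2-SVP in the gas phase.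

B: Now the single points, one functional after another.

A: The first single point yields a 25.8 kcal/mol barrier above the reactant at its lowest located minimum, in electronic energy at B3LYP/def2-SVP//B3LYP-D3(BJ)/def2-SVP in the gas phase.

B: And the next functional?

A: There the saddle point stands at a 28.0 kcal/mol barrier above the reactant at its lowest located minimum, in electronic energy at PBE0-D3(BJ)/def2-SVP//B3LYP-D3(BJ)/def2-SVP in the gas phase.

B: The third functional comes with two basis sets. What does each yield?

A: One basis set yields a 27.2 kcal/mol barrier above the reactant at its lowest located minimum, in electronic energy at M06-2X/6-311+G(d,p)//B3LYP-D3(BJ)/def2-SVP in the gas phase. The other yields a 27.2 kcal/mol barrier above the reactant at its lowest located minimum, in electronic energy at M06-2X/def2-TZVP//B3LYP-D3(BJ)/def2-SVP in the gas phase.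

B: Now the reaction energies, in the same order.

A: The geometry's own level yields a reaction energy of -0.8 kcal/mol between the reactant and the product, each at its lowest located minimum, in electronic energy at B3LYP-D3(BJ)/def2-SVP in the gas phase. Then comes a reaction energy of 0.6 kcal/mol between the reactant and the product, each at its lowest located minimum, in electronic energy at B3LYP/def2-SVP//B3LYP-D3(BJ)/def2-SVP in the gas phase. Next comes a reaction energy of 3.9 kcal/mol between the reactant and the product, each at its lowest located minimum, in electronic energy at PBE0-D3(BJ)/def2-SVP//B3LYP-D3(BJ)/def2-SVP in the gas phase. The third functional has a reaction energy of -1.2 kcal/mol between the reactant and the product, each at its lowest located minimum, in electronic energy at M06-2X/6-311+G(d,p)//B3LYP-D3(BJ)/def2-SVP in the gas phase. Its other basis set has a reaction energy of -1.7 kcal/mol between the reactant and the product, each at its lowest located minimum, in electronic energy at M06-2X/def2-TZVP//B3LYP-D3(BJ)/def2-SVP in the gas phase.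

B: Back to the barrier. What does the dispersion term do to it?

A: At B3LYP-D3(BJ)/def2-SVP, in electronic energy, the D3(BJ) dispersion term moves the barrier, counted from the reactant at its lowest located minimum, by 0.6 kcal/mol, which counts as about the same.

B: And the shifts against the geometry's own level, starting with the second functional?

A: From B3LYP-D3(BJ)/def2-SVP to PBE0-D3(BJ)/def2-SVP//B3LYP-D3(BJ)/def2-SVP the barrier, counted from the reactant at its lowest located minimum, rises by 2.8 kcal/mol; both barriers are in electronic energy in the gas phase.

B: And for the third functional, with each basis set?

A: From B3LYP-D3(BJ)/def2-SVP to M06-2X/6-311+G(d,p)//B3LYP-D3(BJ)/def2-SVP the barrier, counted from the reactant at its lowest located minimum, rises by 2.0 kcal/mol; both barriers are in electronic energy in the gas phase. With the other basis set, from B3LYP-D3(BJ)/def2-SVP to M06-2X/def2-TZVP//B3LYP-D3(BJ)/def2-SVP the barrier, counted from the reactant at its lowest located minimum, rises by 2.0 kcal/mol; both barriers are in electronic energy in the gas phase.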